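The ketene `O=[C:9]=[C:3](Cl)Cl` carries two chlorine atoms on C3, and C3 is bonded to the carbonyl carbon C9. The alkyne `CC(C)C[C:1]#[C:7]C(F)(F)F` carries a trifluoromethyl group on C7 and an isobutyl group on C1, so each end of its triple bond bears one substituent. The reaction as drawn is `O=[C:9]=[C:3](Cl)Cl.CC(C)C[C:1]#[C:7]C(F)(F)F>>CC(C)C[C:1]1=[C:7](C(F)(F)F)[C:3](Cl)(Cl)[C:9]1=O`. The step drawn here, read from left to right, is a [2+2] cycloaddition of a ketene with an alkyne to a cyclobutenone. C3-C7 forms as a new bond, and C9-C1 closes the ring in the same step. C3-C9 drops to a single bond. C1-C7, drawn triple in the alkyne, stands as a double bond in the product. The product ring has four atoms, C1, C7, C3 and C9, with the two chlorine atoms still on C3 and the oxygen still on C9.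

The saddle point of this step and the minima on both sides were optimised at B3LYP-D3(BJ)/def2-SVP in the gas phase; every other level named here is a single point on those geometries. Two questions are open. How high is the barrier at the level of the optimisation, and what energy separates the two sides? How far does each number differ when the same structures go to other levels? Energies are given in electronic energy at B3LYP-D3(BJ)/def2-SVP in the gas phase and a barrier is counted from the separated molecules, unless something else is named. For this step the calculation gives a 14.8 kcal/mol barrier in electronic energy above the separated molecules at B3LYP-D3(BJ)/def2-SVP in the gas phase. Its companion number is a -59.5 kcal/mol reaction energy in electronic energy between the separate, relaxed molecules of the two sides at B3LYP-D3(BJ)/def2-SVP in the gas phase.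

Now the other levels, with the structures left untouched. At the next single point the functional of the optimisation stays and the basis set changes. How high is the saddle point there? The step shows a 19.2 kcal/mol barrier in electronic energy above the separated molecules at B3LYP-D3(BJ)/def2-TZVP//B3LYP-D3(BJ)/def2-SVP in the gas phase. Beside it stands a -49.8 kcal/mol reaction energy in electronic energy between the separate, relaxed molecules of the two sides at B3LYP-D3(BJ)/def2-TZVP//B3LYP-D3(BJ)/def2-SVP in the gas phase. Going from B3LYP-D3(BJ)/def2-SVP to B3LYP-D3(BJ)/def2-TZVP//B3LYP-D3(BJ)/def2-SVP, in electronic energy in the gas phase, raises the barrier, counted from the separated molecules, by 4.4 kcal/mol.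

The following single point leaves out the dispersion term and uses a different basis set as well. Here the saddle point carries a 22.1 kcal/mol barrier in electronic energy above the separated molecules at B3LYP/6-31G(d)//B3LYP-D3(BJ)/def2-SVP in the gas phase. The two sides are then separated by a -51.7 kcal/mol reaction energy in electronic energy between the separate, relaxed molecules of the two sides at B3LYP/6-31G(d)//B3LYP-D3(BJ)/def2-SVP in the gas phase. Going from B3LYP-D3(BJ)/def2-SVP to B3LYP/6-31G(d)//B3LYP-D3(BJ)/def2-SVP, in electronic energy in the gas phase, raises the barrier, counted from the separated molecules, by 7.3 kcal/mol.

A different functional comes next, with the basis set of the earlier single point. What stands for the saddle point now? The answer is a 24.0 kcal/mol barrier in electronic energy above the separated molecules at M06-2X/def2-TZVP//B3LYP-D3(BJ)/def2-SVP in the gas phase. For the two sides there is a -51.7 kcal/mol reaction energy in electronic energy between the separate, relaxed molecules of the two sides at M06-2X/def2-TZVP//B3LYP-D3(BJ)/def2-SVP in the gas phase. Going from B3LYP-D3(BJ)/def2-SVP to M06-2X/def2-TZVP//B3LYP-D3(BJ)/def2-SVP, in electronic energy in the gas phase, raises the barrier, counted from the separated molecules, by 9.2 kcal/mol.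

The remaining single point brings yet another functional and another basis set. The same saddle point now carries a 21.6 kcal/mol barrier in electronic energy above the separated molecules at ωB97X-D/6-311+G(d,p)//B3LYP-D3(BJ)/def2-SVP in the gas phase. Its partner number is a -59.1 kcal/mol reaction energy in electronic energy between the separate, relaxed molecules of the two sides at ωB97X-D/6-311+G(d,p)//B3LYP-D3(BJ)/def2-SVP in the gas phase. Going from B3LYP-D3(BJ)/def2-SVP to ωB97X-D/6-311+G(d,p)//B3LYP-D3(BJ)/def2-SVP, in electronic energy in the gas phase, raises the barrier, counted from the separated molecules, by 6.8 kcal/mol.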